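`[N-:6]=[N+:8]=[O:4].CCOC(=O)C[C:9]#[CH:7]`

Five reacting atoms make up the ring at the saddle point of this step, O4, N8, N6, C7 and C9, and the step as drawn is `[N-:6]=[N+:8]=[O:4].CCOC(=O)C[C:9]#[CH:7]>>CCOC(=O)C[c:9]1[o:4][n:8][n:6][cH:7]1`. The step drawn here, read from left to right, is a 1,3-dipolar cycloaddition of nitrous oxide to an alkyne. Nitrous oxide, `[N-:6]=[N+:8]=[O:4]`, is a chain of three atoms: O4 at one end, N8 in the middle with a formal positive charge, and N6 at the other end with a formal negative charge. The alkyne, `CCOC(=O)C[C:9]#[CH:7]`, is a terminal one: C7 carries a hydrogen, and C9 carries a methylene group that links it to the ethyl ester group. The oxygen end of the chain meets C9, where the new bond O4-C9 forms, and the nitrogen end meets C7, where the new bond N6-C7 forms. In the same step O4-N8 drops to a single bond and the triple bond C9-C7 drops to a double bond. The product, `CCOC(=O)C[c:9]1[cH:7][n:6][n:8][o:4]1`, holds a new five-membered ring with no formal charges left on it; C9 now bears O4 and the methylene group, and C7 bears N6 and its hydrogen.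

Measured from the separated molecules, the two barriers share one level, B3LYP-D3(BJ)/def2-SVP in the gas phase, which also gave geometries and harmonic frequencies; in this class two molecules meet at the saddle point. Vibrations keep half a quantum each even at absolute zero: the zero-point energy; its change on the way to the saddle point goes into the barrier. A barrier of 23.0 kcal/mol with zero-point energy stands beside this step's electronic barrier of 22.0 kcal/mol: the correction is +1.0 kcal/mol. A median correction of +0.6 kcal/mol comes from 119 counted steps of the class; the range +0.5 kcal/mol to +0.7 kcal/mol covers four of five; the step told here lies over that range. Once 0.6 kcal/mol was added, the electronic barrier came within the margin, 0.1 kcal/mol, of the barrier with zero-point energy in at least four of five counted steps; estimate a further step likewise. Here: 22.0 kcal/mol plus 0.6 kcal/mol makes 22.6 kcal/mol, against 23.0 kcal/mol computed: 0.4 kcal/mol apart, outside the margin.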